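Groups at the reacting atoms, straight off the drawing: `[CH3:6][OH:1].CC(C)C[C:3](C1CC1)=[O:5]>>[CH2:6]=[O:1].CC(C)C[C@@H:3](C1CC1)[OH:5]`. As drawn, from left to right, this step is an uncatalysed transfer of two hydrogens from an alcohol to a carbonyl group. The alcohol is methanol: C6 carries H6 and two unnamed hydrogens, and its one heavy neighbour is O1, which carries H1. The carbonyl partner is a ketone. C3 is double-bonded to O5 and carries a cyclopropyl group and an isobutyl group, the isobutyl bound through its methylene end. C3 has no hydrogen on it as drawn. H6 leaves C6 and passes to C3: H6-C6 breaks and H6-C3 forms. H1 leaves O1 and passes to O5: O1-H1 breaks and H1-O5 forms. C6-O1 rises to a double bond, giving formaldehyde, with the two unnamed hydrogens on C6. C3-O5 drops to a single bond, and O5 is a hydroxyl oxygen in the product alcohol. C3 there bears four different groups: the former H6, the hydroxyl, the cyclopropyl and the isobutyl. The product is drawn as one stereoisomer, with the configuration at C3 specified. Barriers are told in electronic energy, at B3LYP-D3(BJ)/def2-SVP; the zero of every barrier is the separated molecules; the structures are the gas-phase ones throughout, and a solvent model is laid on them in single-point calculations. In the gas phase this step's barrier is 24.8 kcal/mol; in a conductor-like polarizable continuum model of toluene it is 26.4 kcal/mol; that makes a shift of +1.6 kcal/mol. Among the steps counted for the class, 249 in all, the barrier shifts by a median of +1.4 kcal/mol, in eight of ten steps by +1.0 kcal/mol to +1.7 kcal/mol; this step, itself counted, lies within that span. When a further step of the class is taken up, the barrier in the conductor-like model of toluene is estimated as the one in the gas phase plus 1.4 kcal/mol, plus or minus 0.4 kcal/mol, the farthest that the span runs from its median; such a margin leaves the continuum model's own error aside. Taking this step as the case, 24.8 kcal/mol plus 1.4 kcal/mol is 26.2 kcal/mol, and the calculation in the conductor-like model of toluene has 26.4 kcal/mol, so that 0.2 kcal/mol lies between the two, inside the margin; had nothing been added, 1.6 kcal/mol would lie between the two. On the same geometries the more reliable ωB97M-V/def2-TZVP gives this step a gas-phase barrier of 34.1 kcal/mol.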